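Look at the reaction on the board today: `O=[N+]([O-])c1cccc([C@H:7]2[CH:3]=[CH:4][CH2:6][C:8](=O)[O:1]2)c1>>O=[C:8]=[O:1].O=[N+]([O-])c1cccc(/[CH:7]=[CH:3]\[CH:4]=[CH2:6])c1`.

Which bonds have to be broken, and which have to be made? You break two of them: C6-C8 breaks and C7-O1 breaks. You join no pair of atoms that were apart; what you make are double bonds out of single ones. C6-C4 rises to a double bond, C3-C7 rises to a double bond, and O1-C8 rises to a double bond. And C4-C3 drops to a single bond.

Now read the structure on the left. What do you have there? A six-membered ring with one oxygen in it, O1. Walk round it. O1 is bonded to C8, and C8 also carries a carbonyl oxygen, so this is a ring ester, a lactone. C8 is bonded to C6, a methylene carbon. C6 is bonded to C4, and C4 and C3 share the ring's carbon-carbon double bond. C3 is bonded to C7, and C7 is bonded to O1, which completes the ring. C7 also carries a hydrogen and a benzene ring with a nitro group in the meta position, and as drawn it is a stereocentre.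

What leaves? O1, C8 and the carbonyl oxygen, as carbon dioxide. What stays? The chain C7, C3, C4, C6, now a diene with a terminal methylene at C6 and the nitrophenyl ring on C7. As drawn, that ring and C4 stand cis across the C3-C7 double bond, and the stereocentre at C7 is gone. The nitrophenyl ring bears no bond on our list of changes.

All of this belongs to the same step, with one saddle point between the lactone and the two products. How high does that saddle point stand?

No structure was relaxed in a solvent: each number there rests on single points at the gas-phase geometries and is set against the gas phase; energies are electronic, at B3LYP-D3(BJ)/def2-SVP, the barrier counted from the minimum at the reactant end of the path; 0.5 kcal/mol or less counts as about the same.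

The calculation gives this step a barrier of 38.5 kcal/mol in the gas phase.

For acetonitrile, the conductor-like model lowers the barrier by 2.4 kcal/mol; SMD lowers it by 1.8 kcal/mol.

For toluene, the conductor-like model lowers the barrier by 1.2 kcal/mol; SMD lowers it by 0.6 kcal/mol.

In the conductor-like model the barrier comes out 1.2 kcal/mol lower in acetonitrile than in toluene.

Charges are IAO charges.

The labelled atoms are the atoms of the lactone ring as drawn, O1, C3, C4, C6, C7 and C8, and at them C6-C8 and C7-O1 break, C3-C7, C6-C4 and O1-C8 rise to double bonds, and C4-C3 drops to a single bond.

Signs aside, the labelled atoms bear about as much charge at the transition state as at the reactant end of the path.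

In every 100 steps computed alike whose labelled atoms bear about as much charge, signs aside, at the transition state, acetonitrile in the conductor-like model lowers the barrier in 55, raises it in 12 and leaves it about the same in 33: this step belongs to the 55 with the lower barrier; in SMD acetonitrile lowers this step's barrier. With the geometries unchanged, a better level, ωB97M-V/def2-TZVP, gives this step a gas-phase barrier of 46.1 kcal/mol.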